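Start with the bonds that have to be made and broken, and read them off the reaction as drawn: `[BH3-:9][NH3+:8].C[C:7](C)=[N:5]c1ccco1>>[BH2:9][NH2:8].C[CH:7](C)[NH:5]c1ccco1`. As drawn, from left to right, this step is a transfer of two hydrogens from an amine borane to an imine. Which bonds are they? Two bonds form, H8-N5 and H9-C7, and two break, H8-N8 and B9-H9. Now look at the molecule on the left. It is the amine borane: boron atom B9 and nitrogen atom N8 joined by a single bond, with three hydrogens on each of them. The drawing gives B9 a formal minus charge and N8 a formal plus charge. Of those hydrogens, H9 on B9 and H8 on N8 are the two that react. What about the partner? The imine has C7 doubly bonded to N5. C7 bears two methyl groups. N5 bears a furan ring, a five-membered ring with one oxygen, through the ring carbon next to that oxygen. In the reaction, C7-N5 drops to a single bond. What is new in the products? C7 bears the former H9 along with its two methyl groups, N5 bears the former H8 along with the furan ring, and B9 and N8 each have two hydrogens and are drawn with no formal charges. One level throughout, B3LYP-D3(BJ)/def2-SVP, geometries and harmonic frequencies included; 298.15 K, ideal gases at 1 atm each; in this class two molecules meet at the saddle point; each barrier is taken from the separated molecules. Zero-point energy, thermal enthalpy and entropy all change on the way up; the first two changes, and minus the temperature times the third, make the electronic barrier a free energy of activation. For this step the calculation gives 5.3 kcal/mol in electronic energy and 15.8 kcal/mol in free energy: its correction is +10.5 kcal/mol. The entropy term alone comes to +12.7 kcal/mol: at the saddle point two molecules move as one unit, and free motion has turned into vibration. Four in five of 84 counted steps of the class show a correction from +9.1 kcal/mol to +11.7 kcal/mol, median +10.3 kcal/mol; this step's correction lies inside that range. To estimate a further step of this class, add 10.3 kcal/mol to its electronic barrier and expect to be within 1.4 kcal/mol, as for at least four in five counted steps. This step's own sum, 15.6 kcal/mol, misses the computed 15.8 kcal/mol by 0.2 kcal/mol: inside the margin.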